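I start from the step as drawn: `Clc1ccc([C:4]#[N+:8][S-:6])cc1.CO[CH:7]=[CH2:3]>>CO[C@H:7]1[C:4](c2ccc(Cl)cc2)=[N:8][S:6][CH2:3]1`.

Two bonds have to be made: C4-C7 and S6-C3. No bond has to break outright. C4-N8 is drawn triple on the left and double on the right. C7-C3 drops to a single bond. I check the ends. C4 carries the chlorinated benzene ring, C7 carries the methoxy group, and C3 is the methylene end. The first molecule has a formal positive charge on N8 and a formal negative charge on S6. In the product both charges are gone. The product holds a five-membered ring: C7, C4, N8, S6, C3.

The step drawn here, read from left to right, is a 1,3-dipolar cycloaddition of a nitrile sulfide to an alkene.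

Now the geometry. The saddle point and the minima on both sides were optimised at B3LYP-D3(BJ)/def2-SVP. Every other level I use is a single point on those structures. I have three questions. How high is the barrier at the geometry's own level? What is the reaction energy? How far do both numbers differ at the other levels?

I fix the convention: barriers are counted from the separated molecules; unless something else is named they are given in electronic energy, in the gas phase, at B3LYP-D3(BJ)/def2-SVP.

The climb from the two molecules to the saddle point is a barrier in electronic energy above the separated molecules at B3LYP-D3(BJ)/def2-SVP in the gas phase that comes to 7.8 kcal/mol. From the two molecules to the ring there is a -40.3 kcal/mol reaction energy in electronic energy between the separate, relaxed molecules of the two sides at B3LYP-D3(BJ)/def2-SVP in the gas phase.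

I take the basis set next. What does another basis set make of the climb? The saddle point stands at a barrier in electronic energy above the separated molecules at B3LYP-D3(BJ)/def2-TZVP//B3LYP-D3(BJ)/def2-SVP in the gas phase that comes to 11.1 kcal/mol. For the whole step I write down a -36.9 kcal/mol reaction energy in electronic energy between the separate, relaxed molecules of the two sides at B3LYP-D3(BJ)/def2-TZVP//B3LYP-D3(BJ)/def2-SVP in the gas phase. Going from B3LYP-D3(BJ)/def2-SVP to B3LYP-D3(BJ)/def2-TZVP//B3LYP-D3(BJ)/def2-SVP, in electronic energy in the gas phase, raises the barrier, counted from the separated molecules, by 3.3 kcal/mol.

Then the functional. Here the climb is a barrier in electronic energy above the separated molecules at PBE0-D3(BJ)/def2-SVP//B3LYP-D3(BJ)/def2-SVP in the gas phase that comes to 6.9 kcal/mol. The step as a whole comes out as a -49.0 kcal/mol reaction energy in electronic energy between the separate, relaxed molecules of the two sides at PBE0-D3(BJ)/def2-SVP//B3LYP-D3(BJ)/def2-SVP in the gas phase. Going from B3LYP-D3(BJ)/def2-SVP to PBE0-D3(BJ)/def2-SVP//B3LYP-D3(BJ)/def2-SVP, in electronic energy in the gas phase, moves the barrier, counted from the separated molecules, by 0.9 kcal/mol, which counts as about the same.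

One level remains. The climb now reads as a barrier in electronic energy above the separated molecules at M06-2X/6-31G(d)//B3LYP-D3(BJ)/def2-SVP in the gas phase that comes to 11.5 kcal/mol. For the ring I note a -46.8 kcal/mol reaction energy in electronic energy between the separate, relaxed molecules of the two sides at M06-2X/6-31G(d)//B3LYP-D3(BJ)/def2-SVP in the gas phase. Going from B3LYP-D3(BJ)/def2-SVP to M06-2X/6-31G(d)//B3LYP-D3(BJ)/def2-SVP, in electronic energy in the gas phase, raises the barrier, counted from the separated molecules, by 3.7 kcal/mol. Outside that comparison, ωB97M-V/def2-TZVP, which benchmarks usually find more accurate, gives this step a reaction energy of -48.2 kcal/mol on the same geometries. ωB97M-V/def2-TZVP also gives this step a barrier of 12.8 kcal/mol, though there it is not clearly the better level.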